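`Clc1ccc([C:4]2([C:1](=[O:9])[N-:3][Br:8])CC2)cc1`

Three bonds are made or broken as drawn: C4-N3 has to form, C4-C1 has to break and N3-Br8 has to break. Here is the whole step, with labels on the reacting atoms: `Clc1ccc([C:4]2([C:1](=[O:9])[N-:3][Br:8])CC2)cc1>>Clc1ccc([C:4]2([N:3]=[C:1]=[O:9])CC2)cc1.[Br-:8]`. As drawn, from left to right, this step is a Hofmann rearrangement of an N-haloamide anion to an isocyanate and a halide ion.

Left side first. There is a three-membered ring, and one of its carbons carries two groups: a chlorophenyl ring and a carbonyl group. That ring carbon is C4, and the carbonyl carbon is C1. C1 holds O9 by a double bond and N3 by a single bond. N3 has the formal negative charge and also holds Br8.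

Now the right side. C4 sits on N3, and C1 stands between N3 and O9 with a double bond to each. C1-N3 rises to a double bond. Br8 has left with the negative charge, as the free bromide ion `[Br-:8]`. The chlorophenyl ring and the other two ring carbons are drawn the same on both sides. So C4 swaps its partner, from C1 to N3, and N3 swaps Br8 for C4.

The drawing leaves open how high the climb is, where its top lies and how the bond changes are spaced along the path.

Conventions, written down once for later me. What follows is electronic energy at B3LYP-D3(BJ)/ma-def2-SVP (with p functions on hydrogen) in a conductor-like polarizable continuum model of water, with each barrier counted from the minimum at the reactant end of the path, wherever nothing else is named; the geometries were optimised in that medium too. By bond order is meant the Wiberg bond order in the IAO basis, by charge the IAO charge. The path has a single stage.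

The atoms to watch are C4, N3 and Br8, with C1 beside them. 1% into the stretch of the path in which the bonds change, the electronic energy at B3LYP-D3(BJ)/ma-def2-SVP (with p functions on hydrogen) in a conductor-like polarizable continuum model of water stands at 4.8 kcal/mol above the minimum at the reactant end of the path; C4-N3 is 2.34 Å long (bond order 0.04), C4-C1 is 1.58 Å long (0.85), N3-Br8 is 2.13 Å long (0.83).

How high is the climb? The calculation puts it at a 14.1 kcal/mol barrier at B3LYP-D3(BJ)/ma-def2-SVP (with p functions on hydrogen) in a conductor-like polarizable continuum model of water, in electronic energy, above the minimum at the reactant end of the path. Beside that stands an 18.1 kcal/mol barrier at ωB97M-V/def2-TZVP//B3LYP-D3(BJ)/ma-def2-SVP (with p functions on hydrogen) in a conductor-like polarizable continuum model of water, in electronic energy, above the minimum at the reactant end of the path.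

Where does the transition state lie? The transition state lies at 36% of the stretch of the path in which the bonds change. There C4-N3, C4-C1 and N3-Br8 are again the bonds to read. 36% into the stretch of the path in which the bonds change, the electronic energy at B3LYP-D3(BJ)/ma-def2-SVP (with p functions on hydrogen) in a conductor-like polarizable continuum model of water stands at 14.1 kcal/mol above the minimum at the reactant end of the path; C4-N3 is 2.04 Å long (bond order 0.28), C4-C1 is 1.69 Å long (0.58), N3-Br8 is 2.57 Å long (0.32).

The path goes on beyond the point at 36% of that stretch: the energy there is still 56.6 kcal/mol above the minimum at the product end of the path. The calculation gives a -42.5 kcal/mol reaction energy at B3LYP-D3(BJ)/ma-def2-SVP (with p functions on hydrogen) in a conductor-like polarizable continuum model of water, in electronic energy, between the minima at the two ends of the path.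

Do the bonds that form and break change together or one after the other? Along the path C4-N3 lags behind N3-Br8. And at what point of the stretch does each bond reach the midpoint of its change? N3-Br8 reaches half of its change at 30% of the stretch of the path in which the bonds change, C4-C1 reaches half of its change at 44% of that stretch, and C4-N3 reaches half of its change at 51% of that stretch.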